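Notes to self on a four-centre hydrogen shift between `[H]/N=C\C` and `N=C=O`, giving `[H]/N=C/O/C(C)=N/[H]`.

The forecaster thought of a hydrogen handed over as something hydride-like inside a four-membered ring. To the forecaster this kind of transfer would need a badly bent arrangement of the reacting atoms. The forecaster judged the nitrogen on the imine carbon to be a poor helper for pushing a hydride out. The forecaster reasoned that the central carbon of the other reactant would have to take up the hydride while its oxygen turned nucleophile toward a carbon thought to be only mildly electrophilic. The methyl group was expected to steady a developing positive character at the imine carbon only slightly. The forecaster concluded that the barrier should be a costly one.

On geometry, the forecaster pictured the hydrogen motion as the most advanced part of the change. It reasoned that the breaking bond to hydrogen would be stretched, with the hydrogen shared about equally between its two carbons. The new carbon-oxygen bond was expected to be the less developed one, well short of its final single-bond length. The forecaster inferred that a hydrogen partly transferred plus a heavy-atom bond partly made should give a central transition state.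

Now my own reading of the drawn structures, labelled as `[H]/N=[CH:9]\C.N=[C:4]=[O:1]>>[H]/N=[CH:4]/[O:1]/[C:9](C)=N/[H]`. In the reactants, C9 carries H9, a methyl group and the imine nitrogen, and C4 sits between a nitrogen and O1. In the product, C9 carries O1 in place of H9, and C4 carries the former H9. So C9-H9 breaks, H9-C4 forms and C9-O1 forms. C4-O1 is drawn double in the reactant and single in the product, so C4-O1 drops to a single bond. The four reacting atoms C9, H9, C4 and O1 make up a ring of four at the saddle point.

What does that ring look like in the calculation? The saddle point geometry shows H9-C4 at 1.24 Å and C9-O1 at 2.14 Å and C9-H9 at 1.64 Å at the transition state. A word on definitions that I need from here on: by bond order is meant the Wiberg bond order in the IAO basis, by charge the IAO charge, at B3LYP-D3(BJ)/def2-SVP on the data set's geometries. For the two bonds to the hydrogen the calculation gives an H9-C4 bond order of 0.62 at the transition state and a C9-H9 bond order of 0.22. For the two bonds to the oxygen it gives a C9-O1 bond order of 0.20 and a C4-O1 bond order of 1.42. On how much of its change each bond to H9 has made: H9-C4 has made 68% of its change in bond order, and C9-H9 has made 77% of its change in bond order. By both length and bond order, the hydrogen lies further toward C4 than the forecaster's guess of about equal sharing had put it. The carbon-oxygen bond is the next one to ask about: C9-O1 has made 20% of its change in bond order. Set against the hydrogen's new bond, H9-C4 is further along than C9-O1 at the transition state; set against its old one, C9-H9 is further along than C9-O1 at the transition state. For the whole set, on average the three forming and breaking bonds stand at 55% of their change in bond order at the transition state, and the calculation gives a synchronicity of 0.69 at the transition state.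

The charges speak to the hydride idea. On the moving hydrogen and the carbon it leaves, the calculation gives a charge of 0.00 e on H9 at the transition state and a charge of 0.33 e on C9. On the other two ring atoms it gives a charge of -0.52 e on O1 and a charge of 0.32 e on C4.

Energies next, and the convention for them: barriers are counted from the separate reactants, each as the data set optimised it on its own; unless something else is named they are given in electronic energy, in the gas phase, at B3LYP-D3/TZVP. The saddle point and the energies, at B3LYP-D3/TZVP, come from the RGD1 data set, which assigned the saddle point to this reaction with a trained classifier and reports no path followed from it at a DFT level; ours, on the data set's geometries, are the bond orders and charges, at B3LYP-D3(BJ)/def2-SVP. For the forward direction the calculation gives a barrier in electronic energy at B3LYP-D3/TZVP in the gas phase (above the separate reactants, each as the data set optimised it on its own) that comes to 66.3 kcal/mol. Between the two sides it gives a reaction energy of 4.2 kcal/mol in electronic energy at B3LYP-D3/TZVP in the gas phase (between the molecules of the two sides, each as the data set optimised it on its own). For the way back it gives a reverse barrier in electronic energy at B3LYP-D3/TZVP in the gas phase (above the product as the data set optimised it on its own) that comes to 62.0 kcal/mol.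

Verdicts, item by item, so that I can find them again. On the barrier: the blind forecast of 48.0 kcal/mol for the barrier in electronic energy at B3LYP-D3/TZVP in the gas phase (above the separate reactants, each as the data set optimised it on its own) lies 18.3 kcal/mol under the calculated value. On the breaking bond to hydrogen: the blind forecast of 1.33 Å for C9-H9 at the transition state is 0.31 Å shorter than the calculated value. On the new carbon-oxygen bond: the forecast of 1.95 Å for C9-O1 is 0.19 Å shorter than the calculated value. On the position of the saddle point: the blind forecast that the transition state would be central holds: the saddle point is central.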